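How far does the barrier of this step move between two kinds of calculation, and what do I allow for on a next step like it?

Look at what the reacting atoms carry in the drawing: `FC(F)(F)[c:2]1[n:7][n:8][n:4](-c2ccccc2Cl)[n:6]1>>FC(F)(F)[C:2]#[N+:6][N-:4]c1ccccc1Cl.[N:7]#[N:8]`. The step drawn here, read from left to right, is a loss of dinitrogen from a 2,5-disubstituted tetrazole to a nitrile imine.

Let us take the reactant slowly. It is one molecule built around a ring of five atoms, one carbon and four nitrogens. Going round the ring, the atoms are C2, N7, N8, N4 and N6, and N6 closes the ring back onto C2. C2 carries the trifluoromethyl group. N4 carries a phenyl ring, and that ring has a chlorine on the carbon next to the one attached to N4. N6, N7 and N8 carry no substituent. N6 is the ring atom bonded to both substituted positions, while N7 and N8 form the other link between them. The reactant as drawn has no formal charges. Neither substituent has a bond that changes in this step: all the changes lie within the ring.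

Two bonds break, C2-N7 and N4-N8, and the ring opens. N7 and N8 leave as a separate molecule of dinitrogen, in which N7-N8 is drawn as a triple bond. The other product is an open chain running from C2 through N6 to N4. In it, C2-N6 is drawn as a triple bond, N6 bears a formal positive charge, and N4 bears a formal negative charge beside its chlorinated phenyl ring.

On geometries from B3LYP-D3(BJ)/def2-SVP throughout: electronic energies in the gas phase, with barriers from the minimum at the reactant end of the path. +1.6 kcal/mol: by so much this step's barrier moves from M06-2X/def2-TZVP, 45.2 kcal/mol, to ωB97M-V/def2-TZVP, 46.8 kcal/mol. Its class, 40 steps computed alike, has a median of +1.3 kcal/mol for that change, with eight of ten from +0.4 kcal/mol to +1.5 kcal/mol: this step lies over the upper end of that span. A next step of this class computed alike: its barrier at M06-2X/def2-TZVP plus the class's median, give or take 0.9 kcal/mol, is what to expect at ωB97M-V/def2-TZVP: it held in eight of ten or more of these steps. For this step the sum is 46.5 kcal/mol and the barrier at ωB97M-V/def2-TZVP 46.8 kcal/mol: 0.3 kcal/mol apart, within the allowance.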